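What can be read off the drawing before any number is asked for? The reactant is `C=[CH:1][C:3](=O)C[CH:5]=[C:6](N)N`. C3 is a carbonyl carbon that bears the vinyl group through C1 on one side and a methylene group on the other. That methylene group is bonded to C5, and C5 is doubly bonded to C6, which carries two amino groups. The product is `C=[CH:1][C:6](N)(N)[C@H:5]1C[C:3]1=O`. There C5, the methylene carbon and C3 make a three-membered ring that keeps the carbonyl oxygen on C3, and the vinyl group stands on C6 beside the two amino groups.

Which bonds have to change between the two drawings? C3-C5 forms and closes the small ring. C6-C1 forms, and C3-C1 breaks, so the vinyl group changes its host carbon. C6-C5 drops to a single bond. The four reacting atoms C1, C3, C5 and C6 make a ring of four at the saddle point.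

What would one expect from the structures alone? The forecaster pictured C5 attacking C3 to build the ring, and it thought that this would leave positive character on C6. The forecaster reasoned that the two amino groups would stabilise such a centre, so that the migrating vinyl group could come away from C3 before its new bond to C6 was well made. It therefore expected the breaking bond to be stretched and the forming bond to C6 to be longer still, and it judged that C3-C1 would be further along than C6-C1. On the energy the forecaster argued that a small ring in the making and the lost conjugation of the diamino alkene should make the step costly, and it guessed a barrier on those grounds.

How long are the three bonds at the saddle point? The calculation gives 1.53 Å for C3-C5 and 2.10 Å for C6-C1 and 2.03 Å for C3-C1 at the transition state. On the forming bond of the vinyl group: the forecast of 2.35 Å for C6-C1 came out 0.25 Å too long. On the breaking one: the forecast of 2.15 Å for C3-C1 came out 0.12 Å too long, which counts as a hit.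

Lengths alone do not say how much of each change is done, and for that a definition has to be fixed: by bond order is meant the Wiberg bond order in the IAO basis, by charge the IAO charge, at B3LYP-D3(BJ)/def2-SVP on the data set's geometries. For the ring-closing bond the calculation gives a bond order of 0.83 for C3-C5 at the transition state, and C3-C5 stands at 86% of its change in bond order. Set against the vinyl group's new bond, at the transition state, C6-C1 is less advanced than C3-C5, and set against its old bond, at the transition state, C3-C1 is less advanced than C3-C5. On the two bonds of the migrating carbon: the blind forecast that C3-C1 would be further along than C6-C1 at the transition state stays open: the calculation does not settle it.

Does the picture of charge at the saddle point show a positive C6? The calculation puts 0.32 e on C6 at the transition state and -0.28 e on C1.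

Which side does the saddle point look like? According to the calculation, the saddle point is late.

Only now comes the question of height, and a convention is needed for it: unless something else is named, an energy here is an electronic energy at B3LYP-D3/TZVP in the gas phase, and a barrier is counted from the reactant as the data set optimised it on its own. The RGD1 data set gives the energies, at B3LYP-D3/TZVP; ours, on the set's geometries, are the bond orders and charges, at B3LYP-D3(BJ)/def2-SVP; the set assigned the saddle point to this reaction with a trained classifier, and it reports no path followed from it at a DFT level. The calculation gives a barrier of 85.4 kcal/mol in electronic energy at B3LYP-D3/TZVP in the gas phase (above the reactant as the data set optimised it on its own). On that height: the blind forecast of 33.0 kcal/mol for the barrier in electronic energy at B3LYP-D3/TZVP in the gas phase (above the reactant as the data set optimised it on its own) came out 52.4 kcal/mol too low. How do the two sides compare? The calculation gives a reaction energy of 37.2 kcal/mol in electronic energy at B3LYP-D3/TZVP in the gas phase (between the molecules of the two sides, each as the data set optimised it on its own). For the way back the calculation leaves a 48.2 kcal/mol reverse barrier in electronic energy at B3LYP-D3/TZVP in the gas phase (above the product as the data set optimised it on its own).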